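`N#CC[C:4]#[N+:1][S-:5].C[C:2](c1cccs1)=[O:6]`

Two bonds form in this step: C4-C2 and S5-O6. C4-N1 is drawn triple on the left and double on the right. C2-O6 drops to a single bond. I write the step out before I go on: `N#CC[C:4]#[N+:1][S-:5].C[C:2](c1cccs1)=[O:6]>>C[C@:2]1(c2cccs2)[C:4](CC#N)=[N:1][S:5][O:6]1`. As drawn, from left to right, this step is a 1,3-dipolar cycloaddition of a nitrile sulfide to a carbonyl group. This way round is one of two ways in which these two partners could add; calculation alone does not settle which way such partners take in an experiment.

I take the nitrile sulfide. C4 carries a cyanomethyl group and has its triple bond to N1. N1 holds S5. N1 is drawn with a positive formal charge and S5 with a negative one. Now the carbonyl partner. C2 carries a methyl group and a thiophene ring, and it has its double bond to O6. C4 and C2 stand in different molecules on the left. So do S5 and O6. Each new bond joins the two partners.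

I trace the product. C4 is now joined to C2, and S5 to O6. N1 stays on C4 and on S5. O6 stays on C2. C2 ends up with four single bonds: to the methyl group, the thiophene ring, C4 and O6. C4 keeps its cyanomethyl group. The cyano group is drawn alike on both sides. The product holds a five-membered ring. Its members are two carbons, a nitrogen, a sulfur and an oxygen.

That settles the structures. I fix how to read the numbers. Unless the sentence names something else, read every energy as electronic energy at B3LYP-D3(BJ)/def2-SVP in the gas phase and every barrier as measured from the complex of the two partners. The charges are IAO charges and the bond orders are of Wiberg's kind, in the IAO basis.

I look at the two bonds that form, C4-C2 and S5-O6. 3% of the way along the stretch of the path in which the bonds change, the electronic energy at B3LYP-D3(BJ)/def2-SVP in the gas phase lies 10.2 kcal/mol above the complex of the two partners; C4-C2 measures 2.57 Å (bond order 0.05), S5-O6 measures 2.70 Å (0.05).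

Where does the transition state lie? 50% of the stretch of the path in which the bonds change lies before the transition state.

How high does it stand? The climb to it comes out as a barrier of 23.6 kcal/mol in electronic energy above the complex of the two partners at B3LYP-D3(BJ)/def2-SVP in the gas phase. Beside that comes a barrier of 25.1 kcal/mol in electronic energy above the complex of the two partners at ωB97M-V/def2-TZVP//B3LYP-D3(BJ)/def2-SVP in the gas phase.

How far have the bond changes come there? Judged by how far the bond changes have come at the transition state, 42% on average (under 40% early, over 60% late), the transition state is central; the per cent of the stretch says where it lies on the way, which is another measure. The path has a single stage.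

I go past the top and look at C4-C2 and S5-O6 once more. 77% of the way along the stretch of the path in which the bonds change, the electronic energy at B3LYP-D3(BJ)/def2-SVP in the gas phase lies 14.4 kcal/mol above the complex of the two partners; C4-C2 measures 1.65 Å (bond order 0.82), S5-O6 measures 2.15 Å (0.62). From the point at 77% of that stretch the energy has 18.9 kcal/mol yet to fall to the minimum at the product end of the path. The whole step has a reaction energy of -4.5 kcal/mol in electronic energy between the minima at the two ends of the path at B3LYP-D3(BJ)/def2-SVP in the gas phase. With the geometries unchanged, a better level, ωB97M-V/def2-TZVP, gives this step a reaction energy of -18.7 kcal/mol.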